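`c1ccc([CH:1]=[N+:6]=[N-:3])cc1.C[C:7]#[CH:2]>>C[C:7]1=[CH:2][N:3]=[N:6][C@@H:1]1c1ccccc1`

`O=S(=O)(c1ccccc1)[CH:1]=[N+:6]=[N-:3].C[C:7]#[CH:2]>>C[C:7]1=[CH:2][N:3]=[N:6][C@@H:1]1S(=O)(=O)c1ccccc1`

The two reactions drawn here belong to one class: read from left to right, each is a 1,3-dipolar cycloaddition of a diazo compound to an alkyne.

The single change is the group on C1: the phenyl member has a phenyl ring there, and the phenylsulfonyl member has a phenylsulfonyl group, bound to C1 through its sulfur atom, which also carries two oxygen atoms and a phenyl ring. C1 is the diazo carbon and gains a bond in the reaction, and the changed group stands directly on it. Each diazo compound is a chain of C1, N6 and N3, with one hydrogen on C1, a formal positive charge on N6 and a formal negative charge on N3. The partner in both is propyne, with a triple bond between C7 and C2, a methyl group on C7 and a hydrogen on C2. Two bonds form: C1-C7 and N3-C2. No bond breaks outright in the drawing. C1-N6 drops to a single bond, and C7-C2 drops to a double bond. Each product is a ring of five atoms, running C1, C7, C2, N3, N6, with double bonds between C7 and C2 and between N3 and N6. The methyl group stays on C7, and C1 is now a saturated ring carbon holding a hydrogen and the phenyl or phenylsulfonyl group.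

A barrier means, for both members, the height above the separated molecules; each structure is the one optimised at B3LYP-D3(BJ)/def2-SVP, whatever the level of its energy; the numbers compared are electronic energies in the gas phase; no lower barrier is named where the two lie within 1.0 kcal/mol.

At M06-2X/def2-TZVP the calculation gives 19.9 kcal/mol for the phenyl member and 21.6 kcal/mol for the phenylsulfonyl member: the two lie 1.7 kcal/mol apart, and the phenyl member has the lower barrier.

At ωB97M-V/def2-TZVP the barrier is 18.0 kcal/mol for the phenyl member and 19.6 kcal/mol for the phenylsulfonyl member: the phenyl member has the lower barrier, by 1.6 kcal/mol.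

Set against M06-2X/def2-TZVP, ωB97M-V/def2-TZVP moves the phenyl member's barrier by -1.9 kcal/mol and the phenylsulfonyl member's by -2.0 kcal/mol: the gap (the phenylsulfonyl member's barrier less the phenyl member's) goes from +1.7 kcal/mol to +1.6 kcal/mol and so moves by 0.1 kcal/mol.

With 412 pairs of 386 reactions of this class counted, a gap moves by 0.2 kcal/mol in the median where a barrier moves by 1.7 kcal/mol (sizes alone), and by 0.5 kcal/mol or less in eight pairs of ten; of the 314 pairs whose gap is called at M06-2X/def2-TZVP, the order at ωB97M-V/def2-TZVP is the same in 297, the reverse in none and too close to call in 17; this pair is among those counted.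

With a further pair of the class in view, the gap at ωB97M-V/def2-TZVP is estimated as the gap at M06-2X/def2-TZVP, plus or minus 0.5 kcal/mol in eight cases of ten; the barriers themselves move at least twice as far: 1.7 kcal/mol in the median against 0.2 kcal/mol; none of these numbers says how accurate either level is.

Here the gap moves by 0.1 kcal/mol, which is within the allowance of 0.5 kcal/mol; the phenyl member has the lower barrier at M06-2X/def2-TZVP and at ωB97M-V/def2-TZVP alike: the order holds.

How often such an estimate holds was counted on some computed cases of the class; for further cases it may hold less often.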